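`C/[CH:6]=[C:9](N)/[C:8](O)=[CH:1]\C`

Notes to self on a pair of four-membered ring closures. What stays the same: in both reactions a substituted butadiene chain C1, C8, C9, C6 closes to a cyclobutene. C8 carries the hydroxyl group, C9 carries an amino group, and C1 carries a methyl group. The new bond joins the two chain ends, C1-C6 forms, and the reacting atoms make a ring of four atoms at the transition state. In the drawn structures C8-C1 drops to a single bond, C9-C6 drops to a single bond, and C8-C9 rises to a double bond.

What is changed: only the group on C6. The methyl member is `C/[CH:6]=[C:9](N)/[C:8](O)=[CH:1]\C>>C[CH:6]1[C:9](N)=[C:8](O)[CH:1]1C`, and the amino member is `C/[CH:1]=[C:8](O)\[C:9](N)=[CH:6]\N>>C[CH:1]1[CH:6](N)[C:9](N)=[C:8]1O`. The varied group sits directly on an atom that gains a bond, at one end of the new bond, with C1 at the other end.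

Questions to keep open while reading on. How high is each barrier? How long is the new bond at each transition state? What charge sits on C6, and what on C1? Where does each step end in energy?

Convention for these notes: energies are given in electronic energy at ωB97M-V/def2-TZVP//B3LYP-D3(BJ)/def2-SVP in the gas phase, unless something else is named, and a barrier is counted from the minimum at the reactant end of the path. For the climb, the calculation gives that from the methyl member to the amino member the barrier in electronic energy above the minimum at the reactant end of the path at ωB97M-V/def2-TZVP//B3LYP-D3(BJ)/def2-SVP in the gas phase goes down by 7.5 kcal/mol, from 43.6 kcal/mol to 36.1 kcal/mol.

Now the transition states, side by side. The group stands on C6. The bond to ask about is the one C6 makes. For its length, the calculation gives that C1-C6 at the transition state of the methyl member, 2.20 Å, and C6-C1 at the transition state of the amino member, 2.22 Å, are about the same. As for the place on the path, the transition state is central in both members.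

Next the charges; charges are IAO charges and bond orders are Wiberg bond orders in the IAO basis, at B3LYP-D3(BJ)/def2-SVP. C6 is the atom that carries the varied group, and here the calculation gives that the charge on C6 at the transition state of the methyl member, -0.14 e, is more negative than that at the transition state of the amino member, -0.03 e. C1 is the partner atom across the new bond, and the calculation gives that the charge on C1 at the transition state of the methyl member, -0.13 e, is more positive than that at the transition state of the amino member, -0.21 e.

Where does each step end? According to the calculation, the reaction energy in electronic energy between the minima at the two ends of the path at ωB97M-V/def2-TZVP//B3LYP-D3(BJ)/def2-SVP in the gas phase for the methyl member, 8.0 kcal/mol, and that for the amino member, 7.9 kcal/mol, are about the same.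

For my own check at the geometry's level, the calculation gives a 43.0 kcal/mol barrier in electronic energy above the minimum at the reactant end of the path at B3LYP-D3(BJ)/def2-SVP in the gas phase for the methyl member. For the other one it gives a 35.6 kcal/mol barrier in electronic energy above the minimum at the reactant end of the path at B3LYP-D3(BJ)/def2-SVP in the gas phase for the amino member.

Which charge at the transition state goes with the lower barrier in this pair?

In this pair the lower barrier in electronic energy above the minimum at the reactant end of the path at ωB97M-V/def2-TZVP//B3LYP-D3(BJ)/def2-SVP in the gas phase goes with the more negative charge on C1 at the transition state.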